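The bonds to be made and broken stand in the reaction as drawn, `COC(=O)[C:8]1=[C:4](C(=O)N(C)C)[C@@H:9]2O[C@H:5]1[CH:2]=[CH:3]2>>COC(=O)[C:8]#[C:4]C(=O)N(C)C.o1[cH:9][cH:3][cH:2][cH:5]1`. As drawn, from left to right, this step is a retro-Diels-Alder loss of an alkyne from a 7-oxanorbornadiene to a furan. Two bonds break, C9-C4 and C5-C8, and no pair of atoms unbonded in the reactant is joined on the product side. The reactant is a bicycle: a six-membered carbon ring with one oxygen atom bridging two of its carbons. C9 and C5 are those bridgehead carbons; each carries one hydrogen and is bonded to the bridging oxygen. C9 is also bonded to C4 and C3, and C5 to C8 and C2. C4 and C8 are joined by a double bond; C4 bears the dimethylamide group through its carbonyl carbon, and C8 bears the methyl ester group through its carbonyl carbon. C2 and C3 are joined by the other carbon-carbon double bond, and each carries one hydrogen. The product side holds two separate molecules. One is the open-chain alkyne, in which C8-C4 rises to a triple bond and neither alkyne carbon carries a hydrogen. The other is furan, an unsubstituted five-membered ring of four carbon atoms and one oxygen atom. With that ring drawn in alternating bonds, C9-C3 rises to a double bond, C2-C5 rises to a double bond, and C3-C2 drops to a single bond. Each reaction energy is taken between the separate, relaxed molecules of the two sides; electronic energies in the gas phase are used throughout; the two levels differ in how the energy is computed, not in the structures: the geometries are those of B3LYP-D3(BJ)/def2-SVP. The reaction energy of this step is 19.5 kcal/mol at M06-2X/def2-TZVP, 24.4 kcal/mol at ωB97M-V/def2-TZVP; that is a shift of +4.9 kcal/mol. Within the class, over 242 counted steps, the shift has its median at +4.5 kcal/mol; +3.7 kcal/mol to +5.5 kcal/mol holds eight of ten; this step is among those counted and lies inside that span. As to a further step of the class, add 4.5 kcal/mol to the value at M06-2X/def2-TZVP, and the result estimates that step's reaction energy at ωB97M-V/def2-TZVP, with a margin of 1.0 kcal/mol, that span's farthest reach from its median; that margin is on the change of level alone. For this step the rule yields 19.5 kcal/mol plus 4.5 kcal/mol, that is 24.0 kcal/mol, against 24.4 kcal/mol at ωB97M-V/def2-TZVP; the two values lie 0.4 kcal/mol apart, inside the margin.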